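`CO/[C:4](=C\C(=O)OCc1ccc2c(ccc(=O)n2C)c1)[C:3]1([O:8]C)[CH2:2][CH2:1][O:7][CH2:6][CH2:5]1`

On both sides of the step the quaternary carbon C3 keeps its methoxy group and its unsaturated ester branch, and the quinolinone-type bicycle stays at the far end of that branch.

`CO/[C:4](=C\C(=O)OCc1ccc2c(ccc(=O)n2C)c1)[C:3]1([O:8]C)[CH2:2][CH2:1][O:7][CH2:6][CH2:5]1`

No bond forms or breaks: this is a tetrahydropyran ring moving out of its chair. The moving part is the chain C5-C6-O7-C1-C2-C3, which runs round the ring and places the ring oxygen O7 opposite C3. The atoms to watch are C1 and C6, which flank O7, and C2 and C5, which flank C3. The ester and the bicycle carry no part of the moving chain. The neural network potential OrbMol v2 supplied energies and structures. C4 on C3 is equatorial and O8 on C3 is axial in the starting chair.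

The forecaster began from the parent saturated carbocycle and judged that swapping one methylene for O7 trimmed the torsional cost of the passage a little, while leaving the twist-boat about as high or slightly higher. At C3, the forecaster saw the axial methoxy oxygen O8 in gauche contact with the axial hydrogens on C1 and C6, and reasoned that leaving the chair eased these contacts. The large C4 branch was taken to stay pseudo-equatorial in a suitable twist form and to add little strain, with the ester and the bicycle left as free spectators. Geminal crowding at C3 threatened extra eclipsing, but the forecaster reasoned that the path could flatten the region near O7 instead. The eased contacts and a partial change in the dipole between O7 and O8 were counted as a small offset to the strain. The forecaster therefore settled on a barrier a little below that of the parent and an endpoint about as far above the start as the parent's twist-boat.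

The measure is gas-phase electronic energy, from the first minimum. The ring makes a climb of 11.2 kcal/mol to the saddle point. The path was followed from a single starting conformer. For the barrier the forecast stood at 10.0 kcal/mol, 1.2 kcal/mol too low. The end lies 6.6 kcal/mol above the start. From that end the ring faces 4.6 kcal/mol for the reverse step. The guess of 5.3 kcal/mol for end minus start proved 1.3 kcal/mol too low. From the chair the ring passes to a twist-boat. The total pucker of the ring reads 0.57 Å in the transition state, against 0.57 Å in the chair and 0.74 Å in the twist-boat. The potential imitates ωB97M-V/def2-TZVPD. A chair with an axial group need not be the lower of the ring's two chairs. This is the first leg of a ring inversion; the way on to the other chair was not computed.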